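`[H]/N=[CH:2]/[NH:9][C:4](C)=[O:5]`

O5-C2 has to be made and N9-C2 has to be broken in the reaction `[H]/N=[CH:2]/[NH:9][C:4](C)=[O:5]>>[H]/N=[CH:2]/[O:5]/[C:4](C)=[N:9]/[H]`. In this step, as in every member of its class, a carbon-oxygen bond forms, a carbon-nitrogen bond breaks, a carbon-nitrogen single bond becomes a double bond and a carbon-oxygen double bond becomes a single bond; the members are steps that start from one molecule, all from two public data sets and recomputed here. For the class it counts which bonds change and which of them share an atom, nothing else in the molecule; no member has more than 10 non-hydrogen atoms. The reactant has six non-hydrogen atoms and no ring. C2 is a carbon with one hydrogen, double-bonded to a terminal imine nitrogen that carries a hydrogen of its own and single-bonded to N9. N9 carries one hydrogen and links C2 to C4. C4 bears a methyl group and the double bond to O5, an acetyl group on N9. The step carries C2, with its hydrogen and its imine end, from N9 to O5, the two atoms held by C4. At the saddle point the reacting atoms C2, N9, C4 and O5 form a ring of four atoms. C4-N9 rises to a double bond and C4-O5 drops to a single bond. In the product O5 is the new link between C2 and C4, C2 bears O5 in the place of N9, and N9, with its hydrogen, is the imine end on C4. The geometries come from B3LYP-D3(BJ)/def2-SVP; the barriers, electronic energies in the gas phase, count from the minimum at the reactant end of the path. From B3LYP/def2-SVP to B3LYP-D3(BJ)/def2-SVP this step's barrier goes from 60.8 kcal/mol to 61.1 kcal/mol: by +0.3 kcal/mol. Eight of ten of the 122 steps of its class computed alike show a move between -0.5 kcal/mol and +1.0 kcal/mol, with a median of +0.3 kcal/mol: this step lies inside that span. In the median the class hardly moves, by +0.3 kcal/mol: what matters is the allowance; take the barrier at B3LYP/def2-SVP of a next step computed alike and add the median of its class; the barrier at B3LYP-D3(BJ)/def2-SVP should lie within 0.8 kcal/mol of that: the sum lay that near in eight of ten or more of the steps counted. If nothing is added, this step's barrier at B3LYP/def2-SVP is 0.3 kcal/mol off the one at B3LYP-D3(BJ)/def2-SVP; adding the median gives 61.1 kcal/mol and leaves 0.0 kcal/mol: within the allowance. This step is one of the 122 steps counted.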